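Which bonds have to be made and broken in `O=C(C(F)(F)F)[C:3]#[N+:2][S-:4].C[C:5](c1c(F)c(F)c(F)c(F)c1F)=[O:1]>>C[C@@:5]1(c2c(F)c(F)c(F)c(F)c2F)[S:4][N:2]=[C:3](C(=O)C(F)(F)F)[O:1]1`? Read the two sides with me. C3-O1 forms, and S4-C5 forms. Nothing is drawn as breaking outright, but look at the multiple bonds: C3-N2 drops to a double bond, and O1-C5 drops to a single bond. What do you get? Sulfur stays attached to nitrogen, so a five-membered ring closes, with C5, S4, N2, C3 and O1 as its atoms. The trifluoroacetyl group stays on C3, and C5 keeps its methyl and pentafluorophenyl groups.

The step drawn here, read from left to right, is a 1,3-dipolar cycloaddition of a nitrile sulfide to a carbonyl group.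

The saddle point and the minima on both sides were optimised at B3LYP-D3(BJ)/def2-SVP, and every other level here is a single point on those geometries. How high is the barrier at each level? And what does each level give for the reaction energy?

What follows is electronic energy at B3LYP-D3(BJ)/def2-SVP in the gas phase, with each barrier counted from the separated molecules, wherever nothing else is named. Start at the geometry's own level, where the step has a 2.5 kcal/mol barrier above the separated molecules, in electronic energy at B3LYP-D3(BJ)/def2-SVP in the gas phase. Stay with that basis set and change the functional, and the calculation brings a 2.1 kcal/mol barrier above the separated molecules, in electronic energy at PBE0-D3(BJ)/def2-SVP//B3LYP-D3(BJ)/def2-SVP in the gas phase. A third functional on that basis set gives the step a 6.2 kcal/mol barrier above the separated molecules, in electronic energy at ωB97X-D/def2-SVP//B3LYP-D3(BJ)/def2-SVP in the gas phase. Now keep that functional and change the basis set: you have a 10.6 kcal/mol barrier above the separated molecules, in electronic energy at ωB97X-D/def2-TZVP//B3LYP-D3(BJ)/def2-SVP in the gas phase. Your final level, on that same basis set, carries a 6.5 kcal/mol barrier above the separated molecules, in electronic energy at ωB97M-V/def2-TZVP//B3LYP-D3(BJ)/def2-SVP in the gas phase.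

Now turn to the two ends of the path, with the levels in the same order. You begin with a reaction energy that comes to -30.7 kcal/mol between the separate, relaxed molecules of the two sides, in electronic energy at B3LYP-D3(BJ)/def2-SVP in the gas phase. Next comes a reaction energy that comes to -38.9 kcal/mol between the separate, relaxed molecules of the two sides, in electronic energy at PBE0-D3(BJ)/def2-SVP//B3LYP-D3(BJ)/def2-SVP in the gas phase. The third entry is a reaction energy that comes to -36.8 kcal/mol between the separate, relaxed molecules of the two sides, in electronic energy at ωB97X-D/def2-SVP//B3LYP-D3(BJ)/def2-SVP in the gas phase. Then you meet a reaction energy that comes to -33.6 kcal/mol between the separate, relaxed molecules of the two sides, in electronic energy at ωB97X-D/def2-TZVP//B3LYP-D3(BJ)/def2-SVP in the gas phase. The final level has a reaction energy that comes to -40.4 kcal/mol between the separate, relaxed molecules of the two sides, in electronic energy at ωB97M-V/def2-TZVP//B3LYP-D3(BJ)/def2-SVP in the gas phase.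

And the barriers, set against the geometry's own level? Take the second functional: going from B3LYP-D3(BJ)/def2-SVP to PBE0-D3(BJ)/def2-SVP//B3LYP-D3(BJ)/def2-SVP, in electronic energy in the gas phase, moves the barrier, counted from the separated molecules, by 0.4 kcal/mol: the two values count as about the same. For the third functional on its original basis set, going from B3LYP-D3(BJ)/def2-SVP to ωB97X-D/def2-SVP//B3LYP-D3(BJ)/def2-SVP, in electronic energy in the gas phase, raises the barrier, counted from the separated molecules, by 3.7 kcal/mol. With the basis set changed, going from B3LYP-D3(BJ)/def2-SVP to ωB97X-D/def2-TZVP//B3LYP-D3(BJ)/def2-SVP, in electronic energy in the gas phase, raises the barrier, counted from the separated molecules, by 8.1 kcal/mol. And for your final level, going from B3LYP-D3(BJ)/def2-SVP to ωB97M-V/def2-TZVP//B3LYP-D3(BJ)/def2-SVP, in electronic energy in the gas phase, raises the barrier, counted from the separated molecules, by 4.0 kcal/mol.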